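Two small molecules meet in this case, and the structures as drawn already show which atoms are in play. The nitrone `C/[CH:1]=[N+:5](/C)[O-:8]` has a methyl group and a hydrogen on its carbon C1 and a second methyl group on N5, which bears the formal positive charge; the formal negative charge stands on O8. The alkyne `c1coc([C:4]#[CH:2])n1` is a terminal one: C2 bears a hydrogen, and C4 bears an oxazole ring, joined through the ring carbon that lies between the ring nitrogen and the ring oxygen. C1 and O8 are the two ends of the nitrone that can take up new bonds, and C2 and C4 are the two ends of the triple bond that can receive them. Two pairings are possible, and they make up the fork.

On the path named substituted carbon at oxygen, the reaction is `C/[CH:1]=[N+:5](/C)[O-:8].c1coc([C:4]#[CH:2])n1>>C[C@H:1]1[N:5](C)[O:8][C:4](c2ncco2)=[CH:2]1`: C1-C2 forms, O8-C4 forms, and the oxazole ring ends up on the ring carbon bonded to O8 in `C[C@@H]1C=C(c2ncco2)ON1C`. On the path named substituted carbon at carbon, the reaction is `C/[CH:1]=[N+:5](/C)[O-:8].c1coc([C:4]#[CH:2])n1>>C[C@H:1]1[N:5](C)[O:8][CH:2]=[C:4]1c1ncco1`: C1-C4 forms, O8-C2 forms, and the oxazole ring ends up on the ring carbon bonded to C1 in `C[C@@H:1]1[C:4](c2ncco2)=[CH:2][O:8][N:5]1C`. Each product is a ring of five atoms: C1, N5, O8 and the two former alkyne carbons. Two bonds form on each path, one carbon-carbon and one carbon-oxygen, and the drawings show no bond that breaks outright. In each product C1-N5 drops to a single bond and C2-C4 drops from a triple to a double bond. The two paths differ only in which end of the triple bond meets O8.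

The forecaster reasoned that O8 would be rich in electrons and that the oxazole ring would act as an acceptor. It reasoned that the most accepting lobe of the alkyne would lie on C2 because the ring would hold the charge gathering on C4. The forecaster argued that O8 should therefore bond to C2 and C1 to C4. Against this, the forecaster argued that the methyl group on C1 would carry a cost at the new C1-C4 bond. The forecaster judged that this cost would be real but not large. The forecaster expected that this cost would cancel part of the electronic preference and that the substituted carbon at carbon path would have the lower barrier by a small but clear margin.

Energies are given in electronic energy at ωB97M-V/def2-TZVP//B3LYP-D3(BJ)/def2-SVP in the gas phase and a barrier is counted from the separated molecules, unless something else is named. The blind forecast that the substituted carbon at carbon path would have the lower barrier holds: the barrier in electronic energy above the separated molecules at ωB97M-V/def2-TZVP//B3LYP-D3(BJ)/def2-SVP in the gas phase on the substituted carbon at oxygen path, 13.1 kcal/mol, is higher than that on the substituted carbon at carbon path, 8.6 kcal/mol. As for the size of the separation, the blind forecast of 1.5 kcal/mol for the gap by which the substituted carbon at carbon path would lie below the other, both barriers taken in electronic energy above the separated molecules at ωB97M-V/def2-TZVP//B3LYP-D3(BJ)/def2-SVP in the gas phase, came out 3.0 kcal/mol too small. The substituted carbon at carbon path is favoured over the substituted carbon at oxygen path, of the paths computed, and the barrier in electronic energy above the separated molecules at ωB97M-V/def2-TZVP//B3LYP-D3(BJ)/def2-SVP in the gas phase of the substituted carbon at carbon path lies 4.5 kcal/mol below that of the substituted carbon at oxygen path.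

Where do the two saddle points differ in shape? On each path the reacting atoms form a ring of five atoms at the transition state: C1, N5, O8, C2 and C4. The optimised structure places C1-C2 at 2.09 Å and O8-C4 at 2.30 Å at the transition state of the substituted carbon at oxygen path. The partner saddle point places C1-C4 at 2.26 Å and O8-C2 at 2.05 Å at the transition state of the substituted carbon at carbon path. In both structures one carbon-carbon contact stands beside one carbon-oxygen contact, and the two contacts differ in which alkyne carbon each one reaches.

By bond order is meant the Wiberg bond order in the IAO basis, at B3LYP-D3(BJ)/def2-SVP. With that measure, the transition state is early in both paths, and the mean share of their change in bond order that the two forming bonds have made at the transition state of the substituted carbon at oxygen path, 31%, and that at the transition state of the substituted carbon at carbon path, 30%, are about the same. How evenly do the two forming bonds share that progress? The synchronicity at the transition state of the substituted carbon at carbon path, 0.97, is larger than that at the transition state of the substituted carbon at oxygen path, 0.72. Bond by bond, at the transition state of the substituted carbon at oxygen path, C1-C2 is further along than O8-C4. On the other path, at the transition state of the substituted carbon at carbon path, O8-C2 and C1-C4 are about equally far along.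

There remains the product side of each path, the two rings drawn at the outset. The reaction energy in electronic energy between the separate, relaxed molecules of the two sides at ωB97M-V/def2-TZVP//B3LYP-D3(BJ)/def2-SVP in the gas phase on the substituted carbon at carbon path, -55.4 kcal/mol, is lower than that on the substituted carbon at oxygen path, -51.0 kcal/mol. One further pair of barriers stands beside these: the barrier in electronic energy above the separated molecules at B3LYP-D3(BJ)/def2-SVP in the gas phase on the substituted carbon at oxygen path, 7.2 kcal/mol, is higher than that on the substituted carbon at carbon path, 3.7 kcal/mol.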